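`[H]/[N:9]=[C:1](\O)[C:5](=C)[C:8](N)=O`

Which bonds have to be made and broken among C1, C5, C8 and N9? Read them off the drawn reaction: `[H]/[N:9]=[C:1](\O)[C:5](=C)[C:8](N)=O>>C=[C:5]=[C:1](O)[NH:9][C:8](N)=O`. A class means here the same pattern of bonds that form, break or change their order, between the same elements; its members are steps of two public data sets, computed anew.

Now take the reactant atom by atom. It is one open-chain molecule with no formal charge on any atom. Start at C5: it carries a methylene end through a double bond, and it has single bonds to C1 and to C8. C1 bears a hydroxyl group and is joined to N9 by a double bond, and N9 carries one hydrogen. C8 is the carbon of a primary amide group, so it bears a carbonyl oxygen and an amino group.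

What has to happen? C8-C5 breaks, and C8-N9 forms in the same step. You can see C8 start on one end of the three-atom chain of C5, C1 and N9 and finish on the other end. Which other bonds answer to that shift? C1-C5 rises to a double bond, and C1-N9 drops to a single bond. Does any hydrogen change its atom? None does, and the reactant and the product are isomers.

What is new in the product? C5 now stands in an allene unit, with double bonds to the methylene carbon and to C1. N9 keeps its hydrogen and links C1 to C8, which gives a urea unit with the amino group on C8. At the saddle point the reacting atoms form a ring of four atoms.

Counted from the minimum at the reactant end of the path: electronic energies, gas phase, geometries from B3LYP-D3(BJ)/def2-SVP throughout. Between M06-2X/def2-TZVP and ωB97M-V/def2-TZVP this step's barrier moves by -0.6 kcal/mol: from 67.8 kcal/mol to 67.2 kcal/mol. In its class, 282 steps computed alike, the same change comes to -0.1 kcal/mol in the median and to between -0.8 kcal/mol and +1.0 kcal/mol in eight of ten: this step lies inside that span. A small median move, -0.1 kcal/mol: what counts on a next step of this class computed alike is the allowance, 1.1 kcal/mol around the barrier at M06-2X/def2-TZVP with the median added: it held in eight of ten or more of these steps. On this step itself 67.8 kcal/mol with the median added gives 67.7 kcal/mol, 0.5 kcal/mol from the 67.2 kcal/mol at ωB97M-V/def2-TZVP: within that allowance; without the median added the miss is 0.6 kcal/mol; this step is itself among the 282 steps counted.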